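We begin at the reactant end of the path, with the two partners on the board and every bond as drawn: `C[CH:1]=[N+:9]=[N-:8].FC(F)(F)c1ccc(C[C:4]#[CH:5])cc1>>C[C@H:1]1[N:9]=[N:8][CH:5]=[C:4]1Cc1ccc(C(F)(F)F)cc1`. As drawn, from left to right, this step is a 1,3-dipolar cycloaddition of a diazo compound to an alkyne.

Let us read the left side slowly. In the diazo compound C1 carries a methyl group and one hydrogen, and it is joined to N9, which is joined in turn to the terminal N8. The formal charges sit on the two nitrogens, plus on N9 and minus on N8. In the alkyne C4 and C5 share a triple bond. C5 carries one hydrogen, and C4 carries a methylene group that links it to a benzene ring with a trifluoromethyl group in the para position.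

Now the right side. C1, N9, N8, C5 and C4 make up a five-membered ring. C1 keeps its methyl group and its hydrogen, C5 keeps its hydrogen, and the methylene group stays on C4. Two bonds form: C1-C4 closes one side of the ring and N8-C5 closes the other. C1-N9 drops to a single bond. C4-C5 is triple on the left and double on the right.

We fix our terms now: the level is B3LYP-D3(BJ)/def2-SVP in the gas phase, the energies are given in electronic energy and a barrier is counted from the complex of the two partners, unless something else is named. For the bonds, by bond order is meant the Wiberg bond order in the IAO basis.

How far apart are C1 and C4, and N8 and C5, at the point where we stop on the climb? 26% into the stretch of the path in which the bonds change, the electronic energy at B3LYP-D3(BJ)/def2-SVP in the gas phase stands at 17.5 kcal/mol above the complex of the two partners; C1-C4 is 2.35 Å long (bond order 0.22), N8-C5 is 2.37 Å long (0.20).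

Where does the transition state lie? The transition state lies at 32% of the stretch of the path in which the bonds change.

How high does it stand? The calculation gives a barrier of 18.0 kcal/mol in electronic energy above the complex of the two partners at B3LYP-D3(BJ)/def2-SVP in the gas phase. Beside it the calculation places a barrier of 19.2 kcal/mol in electronic energy above the complex of the two partners at ωB97M-V/def2-TZVP//B3LYP-D3(BJ)/def2-SVP in the gas phase.

Is this transition state early or late? Early or late is judged here by the bond orders: on average the two forming bonds have come 27% of their way at the transition state (early under 40%, late over 60%), which makes it early; the place on the way, in per cent of the stretch, is a second measure. Along the path the bonds change in one stage.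

We stay with C1-C4 and N8-C5 for one more point on the path. 99% into the stretch of the path in which the bonds change, the electronic energy at B3LYP-D3(BJ)/def2-SVP in the gas phase stands at 42.3 kcal/mol below the complex of the two partners; C1-C4 is 1.53 Å long (bond order 0.98), N8-C5 is 1.56 Å long (1.01). The point at 99% of that stretch is not the path's end: its energy stands 6.9 kcal/mol above the minimum at the product end of the path. In the calculation the step has a -49.2 kcal/mol reaction energy in electronic energy between the minima at the two ends of the path at B3LYP-D3(BJ)/def2-SVP in the gas phase.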